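`c1c2nc(SC[C@@H]3[C@H]([C@@H](O)[C@@H](O3)n3cnc4c3ncnc4N[C@H:8]3CCOC3)O)oc2cc(Cl)c1.c1c2c(ccc1)C([N:2](C2=O)[O:9])=O`

H8-O9 has to form and C8-H8 has to break, and we write the whole step on the board as `c1c2nc(SC[C@@H]3[C@H]([C@@H](O)[C@@H](O3)n3cnc4c3ncnc4N[C@H:8]3CCOC3)O)oc2cc(Cl)c1.c1c2c(ccc1)C([N:2](C2=O)[O:9])=O>>[C@H]1(CSc2oc3c(n2)ccc(Cl)c3)O[C@@H](n2cnc3c2ncnc3N[C:8]2CCOC2)[C@H](O)[C@@H]1O.c1ccc2c(C([N:2](C2=O)[OH:9])=O)c1`. The drawing shows a hydrogen atom transfer to the phthalimide N-oxyl radical. Let us look at what surrounds the reacting atoms. In the substrate, C8 is a ring carbon of a saturated five-membered ring that contains one oxygen atom. It carries H8, two ring carbons and a nitrogen, and that nitrogen, which bears a hydrogen of its own, joins C8 to a fused ring system of carbon and nitrogen atoms. On the other side, O9 is the oxygen on N2 of the phthalimide oxyl, and N2 stands between two carbonyl groups in a five-membered ring fused to a benzene ring. In the product O9 carries the former H8, and C8 keeps its nitrogen and its two ring carbons. We have three open questions. How long are the two changing bonds at the saddle point? What becomes of N2-O9, drawn as one line on both sides? How high is the barrier? The saddle point shows lengths of 1.27 Å for H8-O9 and 1.28 Å for C8-H8. Beside those we set C8-H8 at 1.09 Å at the reactant end of the path and H8-O9 at 1.00 Å at the product end. Turning to N2-O9, the calculation shows an N2-O9 length of 1.25 Å in the path's first minimum, N2-O9 at 1.32 Å at the transition state and N2-O9 at 1.36 Å at the path's product end. Now one convention before any energy: the scale is gas-phase free energy (1 atm, 298 K, Grimme's treatment of low modes), from the two partners' complex. Both geometries and energies are those of a neural network potential, OrbMol v2. The potential was built to copy ωB97M-V with def2-TZVPD. A small network taught on related steps at the potential's target DFT level corrected the electronic energies. How high is the transition state? The substrate and the phthalimide oxyl face a barrier that comes to 21.7 kcal/mol. And the products? This step carries a reaction energy that comes to 5.0 kcal/mol from start to end of the path, with the products still together as one complex. One arrangement and conformer of the partners was followed, and a lower one is not ruled out. The drawing leaves out a hydrogen bond from the former H8 to a ring nitrogen (four bonds from C8), present at the end. Thermal terms were taken from the uncorrected potential.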